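What happens to the bonds in the step `C[N:6](C)[N:8](N)[CH2:1][C:5]#N>>N[N:8]=[CH2:1].C[N:6](C)[C:5]#N`, and what do two levels of calculation make of its barrier, within its class and for a next step of that class? N6-C5 has to be made, C1-C5 and N8-N6 have to be broken, and C1-N8 rises to a double bond. In this step a carbon-nitrogen bond forms, a carbon-carbon bond breaks, a nitrogen-nitrogen bond breaks and a carbon-nitrogen single bond becomes a double bond; the steps of its class, steps that start from one molecule, taken from a public data set and computed anew, all share this pattern of bonds between the same elements. Membership goes by the changing bonds and by which of them share an atom, not by what else the molecule bears; the largest member has 9 non-hydrogen atoms.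

The reactant is a single open-chain molecule with three nitrogens in a row and no ring. N8 stands between N6 and an amino nitrogen, and it also bears the methylene carbon C1. N6 carries two methyl groups besides its bond to N8. C1 carries two hydrogens and links N8 to C5, the carbon of the cyano group. At the saddle point the reacting atoms N6, N8, C1 and C5 form a ring of four atoms. Two molecules come out of the step. One is the hydrazone of formaldehyde, in which the new double bond joins the methylene end C1 to N8, and N8 now bears C1 and the amino nitrogen alone. The other is dimethylcyanamide, in which the new bond gives N6 the cyano group as its third substituent beside the two methyl groups.

On geometries from B3LYP-D3(BJ)/def2-SVP throughout: electronic energies in the gas phase, with barriers from the minimum at the reactant end of the path. The barrier of this step: 50.8 kcal/mol at B3LYP-D3(BJ)/def2-SVP; 59.4 kcal/mol at ωB97M-V/def2-TZVP; the move, +8.6 kcal/mol. Its class, 57 steps computed alike, has a median of +5.7 kcal/mol for that change, with eight of ten from +2.3 kcal/mol to +7.6 kcal/mol: this step lies over the upper end of that span. Take the barrier at B3LYP-D3(BJ)/def2-SVP of a next step computed alike and add the median of its class; the barrier at ωB97M-V/def2-TZVP should lie within 3.4 kcal/mol of that: in the class itself that held for eight of ten or more of the steps. With nothing added this step's barriers at B3LYP-D3(BJ)/def2-SVP and at ωB97M-V/def2-TZVP lie 8.6 kcal/mol apart; the sum with the median, 56.5 kcal/mol, is 2.9 kcal/mol off, within the allowance; the allowance is the longer of the span's two sides from the median, so a step beyond the end nearer the median can still lie within the allowance. This step is itself among the 57 steps counted.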